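In `O=[C:6]=[CH:2]/[CH:8]=[CH:9]\[CH:4]=[CH:7]/C1OCCO1>>O=[C:6]1[CH:2]=[CH:8][CH:9]=[CH:4][C@H:7]1C1OCCO1` one bond has to be made, C6-C7, and none has to be broken outright; what is given up lies in the double bonds. As drawn, from left to right, this step is a six-electron ring closure of a dienylketene to a cyclohexa-2,4-dienone. The reactant is an open chain of six carbons. At one end stands the ketene unit: C6 carries the oxygen and is doubly bonded to C2. A single bond joins C2 to C8. C8 and C9 share a double bond, with C2 and C4 drawn cis across it. A single bond joins C9 to C4, and C4 and C7 share a second carbon-carbon double bond. C7, at the other end of the chain, bears one hydrogen and a dioxolane ring, attached through the carbon between its two oxygens. As C6-C7 closes, C6-C2, C8-C9 and C4-C7 each drop to a single bond, and C2-C8 and C9-C4 each rise to a double bond. The product has a new six-membered ring, in which C6 is a ketone carbon and C7 is a stereocentre bearing hydrogen and the dioxolane ring. Gas phase, electronic energies, barriers from the minimum at the reactant end of the path; the geometries come from B3LYP-D3(BJ)/def2-SVP. +4.2 kcal/mol: by so much this step's barrier moves from B3LYP-D3(BJ)/def2-SVP, 11.3 kcal/mol, to ωB97M-V/def2-TZVP, 15.5 kcal/mol. For that change the class's median is +3.7 kcal/mol over 62 steps computed alike; eight of ten lie between +3.3 kcal/mol and +3.9 kcal/mol; this step lies over the upper end of that span. What carries over to a next step computed alike is the barrier at B3LYP-D3(BJ)/def2-SVP plus the class's median, with an allowance of 0.4 kcal/mol, as an estimate of the barrier at ωB97M-V/def2-TZVP: in the class itself that held for eight of ten or more of the steps. This step's own barriers, 11.3 kcal/mol at B3LYP-D3(BJ)/def2-SVP and 15.5 kcal/mol at ωB97M-V/def2-TZVP, differ by 4.2 kcal/mol; with the median added the sum reads 15.0 kcal/mol and misses by 0.5 kcal/mol: outside the allowance. The 62 steps counted do not include this step.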